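Start with the drawing, the way anyone at the bench reads a scheme. In `[H]/[C-:6]=[N+:5](\O)C(C)=O` the reacting carbon C6 carries one hydrogen and a formal negative charge, and it is double-bonded to N5, which has a formal positive charge. N5 also bears a hydroxyl group and an acetyl group. The partner, `C[CH3:3]`, is plain ethane: C3 carries a methyl group and hydrogens, and H3 is one of those hydrogens. In the product, `C[CH2:3][CH2:6][N:5](O)C(C)=O`, C6 is bonded to both C3 and the former H3, and the new chain hangs on N5, with the hydroxyl and acetyl groups still in place. Reading across the arrow, C6-H3 and C6-C3 form, C3-H3 breaks, and C6-N5 drops to a single bond.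

The saddle point and the minima on both sides were optimised at B3LYP-D3(BJ)/def2-SVP. At that saddle point, three of the four named atoms form a ring, and a bond that changes lies outside it. The other two levels, M06-2X/def2-TZVP and ωB97M-V/def2-TZVP, are single points on those geometries. What does a change of level do to the barrier of this one step, and how high is that barrier at each level?

What follows is electronic energy at B3LYP-D3(BJ)/def2-SVP in the gas phase wherever nothing else is named, with each barrier counted from the separated molecules. The shifts come up for inspection ahead of the barriers. Going from B3LYP-D3(BJ)/def2-SVP to M06-2X/def2-TZVP//B3LYP-D3(BJ)/def2-SVP, in electronic energy in the gas phase, raises the barrier, counted from the separated molecules, by 6.7 kcal/mol. Next, going from B3LYP-D3(BJ)/def2-SVP to ωB97M-V/def2-TZVP//B3LYP-D3(BJ)/def2-SVP, in electronic energy in the gas phase, raises the barrier, counted from the separated molecules, by 7.8 kcal/mol.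

Now for the heights a chemist would quote from this calculation. With the saddle point and the minima on both sides kept as optimised at B3LYP-D3(BJ)/def2-SVP, the barrier in electronic energy above the separated molecules in the gas phase comes to 22.2 kcal/mol at B3LYP-D3(BJ)/def2-SVP, 28.8 kcal/mol at M06-2X/def2-TZVP and 30.0 kcal/mol at ωB97M-V/def2-TZVP.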